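In the diene `CC/[CH:3]=[CH:4]/[C:1](C)=[CH2:6]` the two end carbons carry different groups: C6 is a methylene end with two hydrogens, and C3 bears one hydrogen and an ethyl group. Of the two inner carbons, C1 bears a methyl group and C4 a hydrogen, and the C4-C3 double bond is drawn trans. In the alkyne `N#C[C:9]#[CH:5]`, C5 carries a hydrogen and C9 a cyano group, whose carbon-nitrogen triple bond stands outside the reacting atoms. The two molecules give `CC[C@H:3]1[CH:4]=[C:1](C)[CH2:6][CH:5]=[C:9]1C#N`. As drawn, from left to right, this step is a Diels-Alder reaction with an alkyne as the dienophile.

Two bonds form. C6-C5 joins the methylene end of the diene to the hydrogen-bearing carbon of the alkyne, and C3-C9 joins the ethyl-bearing carbon to the cyano-bearing carbon. The bonds between these atoms change order: C1-C4, single in the diene, rises to a double bond, C6-C1 drops to a single bond, C4-C3 drops to a single bond, and C5-C9 passes from a triple to a double bond. At the saddle point the reacting atoms form a ring of six atoms, running C3, C4, C1, C6, C5, C9.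

The product holds a new six-membered carbon ring with the double bonds C1-C4 and C5-C9. In it C3 is a stereocentre bearing the ethyl group and a hydrogen, C9 bears the cyano group, C1 the methyl group, C4 and C5 one hydrogen each, and C6 two hydrogens. All atoms of both reactants stand in the product.

Gas phase, electronic energies, barriers from the separated molecules; the geometries come from B3LYP-D3(BJ)/def2-SVP. This step's barrier reads 9.6 kcal/mol at B3LYP-D3(BJ)/def2-SVP and 12.4 kcal/mol at B3LYP-D3(BJ)/def2-TZVP, a move by +2.8 kcal/mol. In its class, 78 steps computed alike, the same change comes to +2.5 kcal/mol in the median and to between +1.6 kcal/mol and +3.1 kcal/mol in eight of ten: this step lies inside that span. In eight of ten or more of these steps the class's median, added to the barrier at B3LYP-D3(BJ)/def2-SVP, gave the barrier at B3LYP-D3(BJ)/def2-TZVP to within 0.9 kcal/mol: on a next step of the class computed alike allow for that much. For this step too the sum came within the allowance: 12.1 kcal/mol, 0.3 kcal/mol from its barrier at B3LYP-D3(BJ)/def2-TZVP.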